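What could the forecaster see, and what not? It saw the drawn structures, the bonds that change and the setting of the calculation. It saw no length, no bond order and no energy. The reaction is `C=[C:5]=[CH:3][C:1]#[N:9].[H][H]>>C=[CH:5][CH:3]=[C:1]=[NH:9]`. The reactants are `C=[C:5]=[CH:3][C:1]#[N:9]` and `[H][H]`, and the product side is one molecule, `C=[CH:5][CH:3]=[C:1]=[NH:9]`. Reading the drawings, C5-Ha forms, N9-Hb forms and Hb-Ha breaks. The reacting atoms C5, C3, C1, N9, Hb and Ha make a ring of six atoms at the transition state.

What has to be known to guess a barrier from this alone? The forecaster reasoned that the bond in dihydrogen is strong and nonpolar. It expected the addition of such a molecule to an unactivated pi system to cost a great deal. The forecaster thought that the cyano group is linear in the reactant and that N9 therefore lies a long distance from C5. It expected that the cyano group would have to bend strongly, and that the allene would have to bend at C5, for the short dihydrogen molecule to span the two termini. The forecaster argued that this distortion should add to the cost, and it guessed its barrier on that reasoning.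

What has to be known to place the saddle point between the two sides? The forecaster assumed an energy balance in which two new bonds to hydrogen would be set against the lost dihydrogen bond, the cumulated double bond and the nitrile (in the drawings, C1-C3 also rises from a single to a double bond). From that balance and its view of the barrier it expected a central transition state, with both new bonds only partly formed.

And the two new bonds, one against the other? The forecaster reasoned that the lone pair on nitrogen and the polarised nitrile should make the transfer of Hb to N9 somewhat proton-like. It expected that bond to be the more advanced relative to its final length, and it expected the bond from C5 to Ha to stay the longer of the two.

The saddle point and the energies are the RGD1 data set's: electronic energies at B3LYP-D3/TZVP in the gas phase, each side as the set optimised it, each molecule on its own. The set assigned the saddle point to this reaction with a trained classifier and reports no path followed from it at a DFT level. Bond orders (Wiberg, IAO basis) and IAO charges are ours, at B3LYP-D3(BJ)/def2-SVP on the set's geometries.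

The geometry comes before any energy. How long is the new bond to carbon at the saddle point? The optimised structure has C5-Ha at 1.42 Å at the transition state. On this carbon-hydrogen distance, the forecast of 1.60 Å for C5-Ha is 0.18 Å longer than the calculated value. How long is the new bond to nitrogen? The same structure shows N9-Hb at 1.44 Å, and the forecast of 1.40 Å for N9-Hb is 0.04 Å shorter than the calculated value and counts as a hit. The bond between the two hydrogens is the third to ask about, and the calculation finds Hb-Ha at 1.02 Å.

Lengths of unlike bonds are hard to set side by side. What do the bond orders say? The bond order of C5-Ha at the transition state, 0.48, is larger than that of N9-Hb, 0.38. Beside them stands a bond order of 0.42 for Hb-Ha at the transition state. As shares of each bond's own change: C5-Ha has made 51% of its change in bond order, and N9-Hb has made 44% of its change in bond order. By this measure, the forecast that N9-Hb would be the more advanced new bond does not hold. For the breaking bond, Hb-Ha has made 58% of its change in bond order. On average the three forming and breaking bonds stand at 51% of their change in bond order. The spread among all the changing bonds is captured by a synchronicity of 0.93 at the transition state. Where the saddle point stands between the two sides: the blind forecast that the transition state would be central holds: the saddle point is central.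

Now the energies. How do the two sides compare? The computed balance is a reaction energy that comes to -25.8 kcal/mol. How high is the way back? The reverse reaction faces a reverse barrier of 76.8 kcal/mol above the product. How high is the forward climb? The addition of dihydrogen has a 50.9 kcal/mol barrier above the separate reactants. The blind forecast of 60.0 kcal/mol for the barrier lies 9.1 kcal/mol over the calculated value.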